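What happens to the atoms of this molecule in this step, and how high is its barrier?

Begin with the drawing, where the groups on the reacting atoms can be read off: `C=[C:4]([CH:3]=[N+:6]=[C-:1]C)[CH2:5]C>>C=[C:4]=[CH:3]/[N:6]=[C:1](/C)[CH2:5]C`. In this step a carbon-carbon bond forms, a carbon-carbon bond breaks, a carbon-carbon single bond becomes a double bond and a carbon-nitrogen double bond becomes a single bond; the steps of its class, steps that start from one molecule, taken from a public data set and computed anew, all share this pattern of bonds between the same elements. For the class it counts which bonds change and which of them share an atom, nothing else in the molecule; no member has more than 9 non-hydrogen atoms.

In the reactant, C4 has three carbon neighbours: a terminal methylene group joined by a double bond, C3, and C5, the methylene end of an ethyl group. C3 bears one hydrogen and a double bond to N6. N6 carries a formal positive charge and has double bonds on both sides, to C3 and to C1. C1 bears a methyl group and a formal negative charge. The reacting atoms form a chain, C5, C4, C3, N6, C1, with C5 at one end and C1 at the other. C5-C4 breaks, and C5, with its methyl group, is joined to C1 in the new bond C5-C1. C3-C4 rises to a double bond and C3-N6 drops to a single bond. In the product the formal charges on N6 and C1 are gone, C1 bears the methyl group and the ethyl group, and C4 stands between two double bonds, one to the terminal methylene group and the new one to C3.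

The two barriers are taken from the minimum at the reactant end of the path; one level serves throughout, B3LYP-D3(BJ)/def2-SVP in the gas phase, for geometries and harmonic frequencies too; in this class one molecule passes through the saddle point. Zero-point energy is what a molecule's vibrations keep at absolute zero; a barrier takes in its change from starting point to saddle point. In electronic energy the barrier is 70.5 kcal/mol, with zero-point energy 68.2 kcal/mol: this step's correction comes to -2.3 kcal/mol. 35 steps of the class are counted: their median correction is -2.0 kcal/mol, and four of five run from -2.3 kcal/mol to -0.6 kcal/mol; this step's correction lies at the lower end of that range. With only the electronic barrier of a further step in hand: take off 2.0 kcal/mol, keep 1.4 kcal/mol as margin; at least four of five counted steps lay inside. 70.5 kcal/mol less 2.0 kcal/mol leaves 68.5 kcal/mol; computed: 68.2 kcal/mol; the gap, 0.3 kcal/mol, lies inside the margin.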